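I begin with the frontier orbitals of the two molecules. Partner A is `[CH:9]#[N+:7][O-:4]`, which bears O4, N7 and C9, and partner B is `[CH:1]#[C:6]Cc1ccc(OC)cc1`, which bears C1 and C6. Partner A has the HOMO of partner A at -7.5 eV at B3LYP-D3(BJ)/def2-SVP and the LUMO of partner A at 0.3 eV at B3LYP-D3(BJ)/def2-SVP. Partner B has the HOMO of partner B at -6.0 eV at B3LYP-D3(BJ)/def2-SVP and the LUMO of partner B at -0.3 eV at B3LYP-D3(BJ)/def2-SVP. Which pairing of a filled with an empty orbital is the narrower one? The gap from the HOMO of partner A to the LUMO of partner B at B3LYP-D3(BJ)/def2-SVP, 7.2 eV, is larger than the gap from the HOMO of partner B to the LUMO of partner A at B3LYP-D3(BJ)/def2-SVP, 6.3 eV. I note that and turn to the drawing.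

Here is the step as drawn: `[CH:9]#[N+:7][O-:4].COc1ccc(C[C:6]#[CH:1])cc1>>COc1ccc(C[c:6]2[o:4][n:7][cH:9][cH:1]2)cc1`. As drawn, from left to right, this step is a 1,3-dipolar cycloaddition of a nitrile oxide to an alkyne.

I read the atoms. In partner A, C9 carries one hydrogen and is bonded to N7. N7 bears the formal plus charge. O4 bears the formal minus charge. In partner B, C1 is the terminal carbon of the triple bond and carries one hydrogen. C6 is the inner carbon. A methylene group joins C6 to a benzene ring, and that ring has a methoxy group in the para position. Two bonds form: C9-C1 and O4-C6. The product holds a five-membered ring. I walk round it: O4, N7, C9, C1, C6, and back to O4. The methylene group stays on C6, right beside O4.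

Now the saddle point, where the reacting atoms form a ring of five atoms. How long are the two new bonds there? The optimised structure has 2.21 Å for C9-C1 and 2.45 Å for O4-C6 at the transition state. For comparison, the path ends with C9-C1 measuring 1.43 Å at the product end of the path and O4-C6 measuring 1.35 Å.

How far has each bond come? I need a scale for that. The path runs in one stage, and the bond orders are of Wiberg's kind, in the IAO basis and the charges are IAO charges, at B3LYP-D3(BJ)/def2-SVP. The saddle point carries a C9-C1 bond order of 0.27 at the transition state and an O4-C6 bond order of 0.17. C9-C1 has made 22% of its change in bond order, and O4-C6 has made 14% of its change in bond order. Along the path O4-C6 lags behind C9-C1. What about the bonds inside each partner? There I find an N7-O4 bond order of 1.44 at the transition state, a C9-N7 bond order of 2.18 and a C1-C6 bond order of 2.61. Where on the path does this point lie? On average the two forming bonds stand at 18% of their change in bond order, and the saddle point is early.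

Do electrons pass between the partners by then, and which way? Partner B has given up 0.03 e of charge at the transition state, and partner A has taken up 0.03 e of charge at the transition state.

I move on to the energy. Barriers are counted from the separated molecules; unless something else is named they are given in electronic energy with zero-point energy, in the gas phase, at ωB97X-D/def2-SVP//B3LYP-D3(BJ)/def2-SVP. How high is the climb? The calculation gives a barrier of 15.9 kcal/mol in electronic energy with zero-point energy above the separated molecules at ωB97X-D/def2-SVP//B3LYP-D3(BJ)/def2-SVP in the gas phase.

What does it cost to bend each partner into shape? In the calculation, the electronic distortion energy of partner B at B3LYP-D3(BJ)/def2-SVP in the gas phase, 5.6 kcal/mol, is smaller than that of partner A, 15.9 kcal/mol. Against this stands an electronic interaction energy of -10.4 kcal/mol between the two distorted partners at the transition state at B3LYP-D3(BJ)/def2-SVP in the gas phase. The 15.9 kcal/mol of electronic energy to distort partner A, the 5.6 kcal/mol of electronic energy to distort partner B and the electronic interaction energy of -10.4 kcal/mol between them add up to the barrier of 11.1 kcal/mol in electronic energy above the separated molecules at B3LYP-D3(BJ)/def2-SVP in the gas phase.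

Where does the step end? It arrives at a -84.2 kcal/mol reaction energy in electronic energy with zero-point energy between the separate, relaxed molecules of the two sides at ωB97X-D/def2-SVP//B3LYP-D3(BJ)/def2-SVP in the gas phase.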